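`Cl[C:1]#[N+:7][O-:5].COC(=O)[C:3]#[C:8]C(F)(F)F`

Bonds to track: C1-C3, O5-C8, N7-O5, C1-N7 and C3-C8, all labelled in `Cl[C:1]#[N+:7][O-:5].COC(=O)[C:3]#[C:8]C(F)(F)F>>COC(=O)[c:3]1[c:1](Cl)[n:7][o:5][c:8]1C(F)(F)F`. As drawn, from left to right, this step is a 1,3-dipolar cycloaddition of a nitrile oxide to an alkyne.

Start with the nitrile oxide, `Cl[C:1]#[N+:7][O-:5]`. Its reacting atoms run C1, N7, O5 in that order. C1 carries the chlorine and a triple bond to N7. N7 carries the formal positive charge. O5, singly bonded to N7, carries the formal negative charge. The two ends of this chain, C1 and O5, are the atoms that gain new partners.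

Now the alkyne, `COC(=O)[C:3]#[C:8]C(F)(F)F`. C3 and C8 are joined by the triple bond, and neither bears a hydrogen. C3 bears the methyl ester group, attached through its carbonyl carbon. C8 bears the trifluoromethyl group. Both alkyne carbons are substituted, each by a different group.

The pairing as drawn puts the chlorine-bearing carbon on the ester-bearing carbon, and the oxygen on the carbon with the trifluoromethyl group. Two bonds form: C1-C3 and O5-C8. No bond breaks outright, and neither molecule loses an atom. C1-N7 drops to a double bond. C3-C8 drops to a double bond. N7 and O5 stay joined to each other. At the saddle point the reacting atoms form a ring of five atoms.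

What is new in `COC(=O)[c:3]1[c:1](Cl)[n:7][o:5][c:8]1C(F)(F)F` is a five-membered ring closed through C1-C3 and O5-C8, with no formal charges left; C1 keeps its chlorine, C3 its ester group and C8 its trifluoromethyl group.

Barriers from the separated molecules, in electronic energy, in the gas phase, on geometries optimised at B3LYP-D3(BJ)/def2-SVP. 3.1 kcal/mol at B3LYP-D3(BJ)/def2-SVP, 5.9 kcal/mol at B3LYP-D3(BJ)/def2-TZVP: this step's barrier moves by +2.8 kcal/mol between the two. The 107 steps of its class computed alike show +2.8 kcal/mol in the median for that change, eight of ten between +2.2 kcal/mol and +3.7 kcal/mol: this step lies inside that span. What to allow for on a next step of this class computed alike: 0.9 kcal/mol around the barrier at B3LYP-D3(BJ)/def2-SVP with the class's median added, as in eight of ten or more of these steps. Held against this step: the sum, 5.9 kcal/mol, lies 0.0 kcal/mol from the barrier at B3LYP-D3(BJ)/def2-TZVP, 5.9 kcal/mol: inside the allowance.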